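`C/[N:7]=[CH:3]/[CH:5]=[CH:1]\[O:4][Si:9](C)(C)c1ccoc1>>C[N:7](/[CH:3]=[CH:5]\[CH:1]=[O:4])[Si:9](C)(C)c1ccoc1`

`C/[N:7]=[CH:3]/[CH:5]=[CH:1]\[O:4][Si:9](C)(C)C1CC1>>C[N:7](/[CH:3]=[CH:5]\[CH:1]=[O:4])[Si:9](C)(C)C1CC1`

Read from left to right, both reactions drawn here are of one class: each is a 1,5-shift of a silyl group from oxygen to nitrogen.

The single change between the two structures is the third carbon group on silicon: a 3-furyl group in the 3-furyl member, a cyclopropyl group in the cyclopropyl member. The 3-furyl group is a five-membered ring of four carbons and one oxygen, attached through a ring carbon that is not adjacent to that oxygen. The cyclopropyl group is a saturated three-membered ring of carbon. The rest of each reactant is the same open chain. A methyl group stands on the imine nitrogen N7, which is double-bonded to C3; C3 is joined to C5, C5 is double-bonded to C1, and C1 carries O4, which bears Si9 with its two methyl groups. In both reactions the N7-Si9 bond forms and the O4-Si9 bond breaks. N7-C3 and C5-C1 each drop to a single bond, while C3-C5 and C1-O4 each rise to a double bond. The varied group stands directly on Si9, the atom that gains one of these bonds and loses the other, and it stays there. Each product is an aldehyde, with O4 as its carbonyl oxygen, and its silyl group stands on N7 beside the methyl group.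

Electronic energy and the gas phase apply to every barrier here; the geometries come from B3LYP-D3(BJ)/def2-SVP for both levels; at 1.0 kcal/mol or less a gap counts as too close to call; the two barriers have the same kind of zero: the reactant at its lowest located minimum. The barriers at M06-2X/def2-TZVP are 8.5 kcal/mol for the 3-furyl member and 14.0 kcal/mol for the cyclopropyl member, a gap of 5.5 kcal/mol with the 3-furyl member as the lower. At ωB97M-V/def2-TZVP one finds a barrier of 7.6 kcal/mol for the 3-furyl member and of 13.0 kcal/mol for the cyclopropyl member, a gap of 5.4 kcal/mol with the 3-furyl member as the lower. The 3-furyl member's barrier moves by -0.9 kcal/mol from M06-2X/def2-TZVP to ωB97M-V/def2-TZVP, the cyclopropyl member's by -1.0 kcal/mol; the cyclopropyl member's barrier less the 3-furyl member's makes a gap of +5.5 kcal/mol before the change and of +5.4 kcal/mol after, a move of 0.1 kcal/mol. With 72 pairs of 62 reactions of this class counted, barriers move by 1.3 kcal/mol in the median, gaps by 0.4 kcal/mol, each taken without its sign; in eight of ten pairs the gap moves by 0.7 kcal/mol at most; of the 51 pairs whose gap is called at M06-2X/def2-TZVP, the order at ωB97M-V/def2-TZVP is the same in 50, the reverse in none and too close to call in 1; this pair is one of those counted. When a further pair of the class is taken up, the gap at M06-2X/def2-TZVP carries over to ωB97M-V/def2-TZVP as it is, within 0.7 kcal/mol in eight cases of ten; the barriers themselves move at least twice as far: 1.3 kcal/mol in the median against 0.4 kcal/mol; these numbers are on the change of level alone, not on how true either level is. This pair's gap moves by 0.1 kcal/mol, within the allowance of 0.7 kcal/mol; the order of the two holds, with the 3-furyl member the lower at M06-2X/def2-TZVP as at ωB97M-V/def2-TZVP.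

How often such an estimate holds was counted on some computed cases of the class; for further cases it may hold less often.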